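`[O:8]=[CH2:9].[H]/N=C(\N)[O:4][CH:1]=C`

Student: If I swap only the group on O4 of this vinyl ether, what does the insertion of formaldehyde look like at the saddle point, and how high is the barrier?

Tutor: Let us read what both reactions share. In each, formaldehyde `[CH2:9]=[O:8]` meets a vinyl ether in which O4 is bonded to the vinyl carbon C1. In the product the methylene carbon C9 and the oxygen O8 sit between these two atoms. Two bonds form, C9-O4 and C1-O8, and one bond, C1-O4, breaks. The four reacting atoms make a ring of four at the saddle point. The whole reaction of one member is `[O:8]=[CH2:9].[H]/N=C(\N)[O:4][CH:1]=C>>[H]/N=C(\N)[O:4][CH2:9][O:8][CH:1]=C`.

What is changed is the group on O4, an atom that takes part in one forming bond and in the breaking bond. In `[H]/N=C(\N)OC=C` it is carbamimidoyl; in `C=COC(C)O` it is 1-hydroxyethyl. What does this do to the barrier? How long is each changing bond at each saddle point?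

Before any energy, the convention: the level is B3LYP-D3/TZVP in the gas phase and the energies are given in electronic energy, unless something else is named; a barrier is counted from the separate reactants, each as the data set optimised it on its own. The energies are the RGD1 data set's own, at B3LYP-D3/TZVP; the set assigned each saddle point to its reaction with a trained classifier and reports no path followed from any of them at a DFT level; bond orders and charges are ours, at B3LYP-D3(BJ)/def2-SVP on the data set's geometries. On the barrier the calculation gives a plain answer: going from the carbamimidoyl member to the 1-hydroxyethyl member lowers the barrier in electronic energy at B3LYP-D3/TZVP in the gas phase (above the separate reactants, each as the data set optimised it on its own) by 8.2 kcal/mol, from 63.2 kcal/mol to 55.0 kcal/mol.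

Now the two saddle points. One more convention is needed: by bond order is meant the Wiberg bond order in the IAO basis, by charge the IAO charge, at B3LYP-D3(BJ)/def2-SVP on the data set's geometries. The varied group stands on O4. The bond to ask about next is the forming C9-O4, and the calculation finds that the two members are about the same in the C9-O4 distance, the charge on C9, the charge on O8, the charge on C1 and the charge on O4, all at the transition state. The other bond at O4 is the breaking one, where C1-O4 at the transition state of the carbamimidoyl member, 1.77 Å, is longer than that bond at the transition state of the 1-hydroxyethyl member, 1.69 Å. Then comes the second new bond, at the vinyl carbon: C1-O8 at the transition state of the carbamimidoyl member, 1.95 Å, is longer than that bond at the transition state of the 1-hydroxyethyl member, 1.87 Å.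

How do the bonds compare within each member? For one, at the transition state of the carbamimidoyl member, C1-O8 is less advanced than C9-O4. For the other, at the transition state of the 1-hydroxyethyl member, C1-O4 and C1-O8 are about equally far along. On where the saddle point lies between the two sides, the transition state is central in both members. On the product side the calculation gives that the reaction energy in electronic energy at B3LYP-D3/TZVP in the gas phase (between the molecules of the two sides, each as the data set optimised it on its own) for the 1-hydroxyethyl member, -18.4 kcal/mol, is lower than that for the carbamimidoyl member, -14.6 kcal/mol.

And which distance at the transition state goes with the barrier in this pair?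

In this pair the lower barrier in electronic energy at B3LYP-D3/TZVP in the gas phase goes with the shorter C1-O4 distance at the transition state.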